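Start with the drawings. The diene is furan, `o1[cH:8][cH:9][cH:7][cH:4]1`, a five-membered ring whose oxygen sits between C8 and C4; each of these two carbons bears one hydrogen. The partner is `COC(=O)[C:1](Br)=[CH2:2]`. Its alkene carbon C1 bears both the bromine and the methyl ester group, while C2 is a plain methylene end. In the product `COC(=O)[C@@:1]1(Br)[C@H:4]2O[C@H:8]([CH:9]=[CH:7]2)[CH2:2]1` two new bonds join the pieces: C8-C2 forms and C4-C1 forms. C9-C7 rises to a double bond, and C2-C1 drops to a single bond. The ring oxygen ends up as the bridge between C4 and C8, and C1 becomes a carbon with four non-hydrogen neighbours. The reacting atoms form a ring of six at the transition state, which is exo, with the ester s-cis.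

How high would the climb be? The forecaster reasoned that furan gives up ring stabilisation on closing the new ring, and that this should keep the barrier up and the energy release down against an open-chain diene. The forecaster argued that the ester and the bromine on one carbon should make the alkene a willing partner. It reasoned that these two effects would balance. For the reaction energy, the forecaster thought that two pi bonds would turn into two sigma bonds, and that the lost ring stabilisation and the fully substituted carbon would take some of that gain back.

A word on bookkeeping comes before any energy: unless something else is named, an energy here is an electronic energy at ωB97M-V/def2-TZVP on geometries from B3LYP-D3(BJ)/def2-SVP in the gas phase, and a barrier is counted from the separated molecules. For this saddle point the calculation arrives at a barrier in electronic energy above the separated molecules at ωB97M-V/def2-TZVP//B3LYP-D3(BJ)/def2-SVP in the gas phase that comes to 18.8 kcal/mol. The blind forecast of 18.5 kcal/mol for the barrier in electronic energy above the separated molecules at ωB97M-V/def2-TZVP//B3LYP-D3(BJ)/def2-SVP in the gas phase was 0.3 kcal/mol too low, which counts as a hit. The product side shows a reaction energy in electronic energy between the separate, relaxed molecules of the two sides at ωB97M-V/def2-TZVP//B3LYP-D3(BJ)/def2-SVP in the gas phase that comes to -15.0 kcal/mol. On the energy of the adduct: the blind forecast of -15.5 kcal/mol for the reaction energy in electronic energy between the separate, relaxed molecules of the two sides at ωB97M-V/def2-TZVP//B3LYP-D3(BJ)/def2-SVP in the gas phase was 0.5 kcal/mol too low, which counts as a hit.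

The same saddle point can be quoted with other figures. With the functional changed, on the geometries optimised at B3LYP-D3(BJ)/def2-SVP, the saddle point's and those of the minima on both sides, the barrier in electronic energy above the separated molecules in the gas phase comes to 14.3 kcal/mol at B3LYP-D3(BJ)/def2-SVP, 15.1 kcal/mol at M06-2X/6-31G(d), 13.4 kcal/mol at PBE0-D3(BJ)/def2-TZVP and 18.8 kcal/mol at ωB97M-V/def2-TZVP. For one of them, set against B3LYP-D3(BJ)/def2-SVP, M06-2X/6-31G(d)//B3LYP-D3(BJ)/def2-SVP moves the barrier, counted from the separated molecules, by 0.8 kcal/mol, which counts as about the same, both in electronic energy in the gas phase. For another, set against B3LYP-D3(BJ)/def2-SVP, PBE0-D3(BJ)/def2-TZVP//B3LYP-D3(BJ)/def2-SVP moves the barrier, counted from the separated molecules, by 0.9 kcal/mol, which counts as about the same, both in electronic energy in the gas phase.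

The surroundings come next. In the toluene models, going from the gas phase to a conductor-like polarizable continuum model of toluene at B3LYP-D3(BJ)/def2-SVP, in electronic energy, moves the barrier, counted from the separated molecules, by 0.9 kcal/mol, which counts as about the same, and going from the gas phase to the SMD (solvation model based on density) continuum model of toluene at B3LYP-D3(BJ)/def2-SVP, in electronic energy, lowers the barrier, counted from the separated molecules, by 1.1 kcal/mol. For acetonitrile, going from the gas phase to a conductor-like polarizable continuum model of acetonitrile at B3LYP-D3(BJ)/def2-SVP, in electronic energy, lowers the barrier, counted from the separated molecules, by 1.8 kcal/mol. Finally, going from the gas phase to the SMD (solvation model based on density) continuum model of acetonitrile at B3LYP-D3(BJ)/def2-SVP, in electronic energy, lowers the barrier, counted from the separated molecules, by 2.3 kcal/mol.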